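Which bonds are made and broken in `COC(=O)[C@@H:7](C)[C:4](=O)[CH:3]=[N+:2]=[N-:8]>>COC(=O)[C@@H:7](C)[CH:3]=[C:4]=O.[N:2]#[N:8]`, and where does the barrier of this step stand among its class?

As drawn, from left to right, this step is a Wolff rearrangement.

The drawing asks for one bond to be made and two to be broken: C7-C3 forms, C7-C4 breaks and C3-N2 breaks. Two other bonds change their drawn order. C4-C3 rises to a double bond, and N2-N8, a double bond in the reactant, is a triple bond in `N#N`. One molecule goes in and two come out.

The reactant, `COC(=O)[C@@H:7](C)[C:4](=O)[CH:3]=[N+:2]=[N-:8]`, is a diazo ketone that also carries a methyl ester. C3 bears one hydrogen and the diazo group, in which N2 has the formal positive charge and the terminal N8 the formal negative charge. C4 is the ketone carbon: it bears the oxygen and links C3 to C7. C7 is a stereocentre with one hydrogen, a methyl group and the ester group as its other substituents. None of the bonds within the ester group stands among those that change. The C7 unit moves with these three substituents from C4 to the neighbouring C3, and the drawn arrangement at C7 has C3 in the place of C4.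

New in `COC(=O)[C@@H:7](C)[CH:3]=[C:4]=O` is the ketene unit: C3 bears C7 and its hydrogen, and C4 bears double bonds to C3 and to oxygen. N2 and N8 leave as a neutral molecule, with their formal charges gone.

Gas phase, electronic energies, barriers from the reactant at its lowest located minimum; the geometries come from B3LYP-D3(BJ)/def2-SVP. This step's barrier reads 47.5 kcal/mol at B3LYP-D3(BJ)/def2-SVP and 40.9 kcal/mol at B3LYP-D3(BJ)/def2-TZVP, a move by -6.6 kcal/mol. The 97 steps of its class computed alike show -5.7 kcal/mol in the median for that change, eight of ten between -6.3 kcal/mol and -4.9 kcal/mol: this step lies under the lower end of that span. For a next step of this class computed alike: add the class's median to the barrier at B3LYP-D3(BJ)/def2-SVP and allow for 0.8 kcal/mol: so near the sum came to the barrier at B3LYP-D3(BJ)/def2-TZVP in eight of ten or more of these steps. On this step itself 47.5 kcal/mol with the median added gives 41.8 kcal/mol, 0.9 kcal/mol from the 40.9 kcal/mol at B3LYP-D3(BJ)/def2-TZVP: outside that allowance.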